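Read the groups on the reacting atoms straight off the drawing: `[CH:4]#[N+:6][CH2-:8].O=C/[CH:9]=[CH:5]/C(F)(F)F>>O=C[C@@H:9]1[CH:4]=[N:6][CH2:8][C@H:5]1C(F)(F)F`. On the left stands a three-atom chain that carries nothing beyond hydrogen: C4 has one hydrogen and a triple bond to N6, N6 has a formal plus charge, and C8 is a methylene end with a formal minus charge. N6-C8 is drawn as a single bond, on the left and in the product alike. The other partner is an alkene whose two carbons carry different groups. C9 has a formyl group on it, C5 has a trifluoromethyl group, each of the two has one hydrogen, and the two groups stand trans across the double bond as drawn. The drawing also tells which end goes where: C4 joins C9, the carbon with the formyl group, and C8 joins C5, the carbon with the trifluoromethyl group. Two bonds form in this step, C4-C9 and C8-C5. C9-C5 drops to a single bond. The triple bond of the chain ends up as a double bond in the product, and the formal plus and minus charges are gone. C8 keeps its two hydrogens and C4 its one. The product is a neutral five-membered ring of four carbons and one nitrogen, with the formyl group and the trifluoromethyl group on neighbouring ring carbons. All three atoms of the chain end up in that ring, the alkene supplies the other two, and the carbons of both groups stay outside it. At the saddle point between the two sides, the formyl group's C=O is s-cis to the reacting C9-C5 double bond. How high is the barrier to joining these two partners?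

No structure was relaxed in a solvent: each number there rests on single points at the gas-phase geometries and is set against the gas phase; energies are electronic, at B3LYP-D3(BJ)/def2-SVP, the barrier counted from the complex of the two partners; 0.5 kcal/mol or less counts as about the same. In the calculation the step has a barrier of 2.6 kcal/mol in the gas phase. The conductor-like model lowers the barrier by 1.6 kcal/mol in acetonitrile and lowers it by 0.8 kcal/mol in toluene. SMD lowers the barrier by 1.6 kcal/mol in acetonitrile and lowers it by 0.8 kcal/mol in toluene. Which of the two continuum models is used, the conductor-like one or SMD, moves the barrier by no more than 0.5 kcal/mol for either solvent. The charges are IAO charges. The labelled atoms are C4, N6 and C8 of the three-atom chain and C9 and C5 of the alkene: C4-C9 and C8-C5 form, and C9-C5 drops to a single bond. Signs aside, the labelled atoms bear 0.11 e less charge at the transition state than at the reactant end of the path. Of every 100 steps computed alike whose labelled atoms bear over 0.10 e less charge, signs aside, at the transition state, acetonitrile in the conductor-like model lowers the barrier in 31, leaves it about the same in 37 and raises it in 32: this step is one of the 31 with the lower barrier; in SMD acetonitrile lowers this step's barrier.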